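Question: how high is the barrier for the addition of `[O-][N+]#Cc1ccccc1Cl` to `C1=CC1`, and which numbers can carry that name?

Start from the structures as drawn. In `Clc1ccccc1[C:6]#[N+:3][O-:1]` the carbon C6 carries a phenyl ring with a chlorine next to the point of attachment, and it is joined to N3, which bears a positive formal charge and holds the negatively charged O1. In `C1[CH:7]=[CH:4]1` the atoms C7 and C4 share the double bond of a three-membered ring, and each is joined to the same methylene group. On the way to `Clc1ccccc1[C:6]1=[N:3][O:1][C@H:4]2C[C@@H:7]12` the bond C6-C7 forms and the bond O1-C4 forms. The reacting atoms make up a ring of five atoms at the transition state.

The forecaster reasoned that both bonds would close in a single pass with no intermediate. It reasoned that the aryl group should stabilise the dipole a little, and that the chlorine would hamper the approach at C6, and it expected these effects to cancel. To the forecaster the small ring was the decisive partner, with a double bond that should be very reactive. The forecaster argued that turning two trigonal ring carbons into tetrahedral ones should release much energy on top of an already favourable addition. From this it expected a very small climb and a strongly negative reaction energy.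

For the energies, the level is ωB97M-V/def2-TZVP//B3LYP-D3(BJ)/def2-SVP in the gas phase and the energies are given in electronic energy, unless something else is named; a barrier is counted from the separated molecules. The saddle point stands behind a barrier in electronic energy above the separated molecules at ωB97M-V/def2-TZVP//B3LYP-D3(BJ)/def2-SVP in the gas phase that comes to 9.7 kcal/mol. On the height of the climb, the blind forecast of 7.0 kcal/mol for the barrier in electronic energy above the separated molecules at ωB97M-V/def2-TZVP//B3LYP-D3(BJ)/def2-SVP in the gas phase came out 2.7 kcal/mol too low. Across the whole step the products lie at a reaction energy of -74.7 kcal/mol in electronic energy between the separate, relaxed molecules of the two sides at ωB97M-V/def2-TZVP//B3LYP-D3(BJ)/def2-SVP in the gas phase. The blind forecast of -62.0 kcal/mol for the reaction energy in electronic energy between the separate, relaxed molecules of the two sides at ωB97M-V/def2-TZVP//B3LYP-D3(BJ)/def2-SVP in the gas phase came out 12.7 kcal/mol too high.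

Now the kind of energy. With vibrations included, going from electronic energy to electronic energy with zero-point energy at B3LYP-D3(BJ)/def2-SVP in the gas phase moves the barrier, counted from the separated molecules, by 0.8 kcal/mol, which counts as about the same. Next, going from electronic energy to enthalpy at B3LYP-D3(BJ)/def2-SVP in the gas phase moves the barrier, counted from the separated molecules, by 0.3 kcal/mol, which counts as about the same. The free energy is another matter: going from electronic energy to free energy (harmonic, 1 atm) at B3LYP-D3(BJ)/def2-SVP in the gas phase raises the barrier, counted from the separated molecules, by 12.5 kcal/mol. In the treatment of low modes after Grimme, each vibration's entropy lies between that of a harmonic oscillator and that of a free rotor, closer to the rotor the softer the vibration, while zero-point energy and enthalpy stay harmonic. Treated this way, going from electronic energy to free energy (low modes after Grimme, 1 atm) at B3LYP-D3(BJ)/def2-SVP in the gas phase raises the barrier, counted from the separated molecules, by 12.9 kcal/mol. With the standard state changed as well, the calculation gives a barrier in free energy (low modes after Grimme, 1 M) above the separated molecules at ωB97M-V/def2-TZVP//B3LYP-D3(BJ)/def2-SVP in the gas phase that comes to 20.8 kcal/mol.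

Then the level of theory, on the same geometries: the barrier in electronic energy above the separated molecules in the gas phase, always with the saddle point and the minima on both sides as optimised at B3LYP-D3(BJ)/def2-SVP, comes to 5.8 kcal/mol at B3LYP-D3(BJ)/def2-SVP, 10.5 kcal/mol at ωB97X-D/6-311+G(d,p), 9.3 kcal/mol at ωB97X-D/def2-SVP and 9.7 kcal/mol at ωB97M-V/def2-TZVP. Against the geometry's own level, going from B3LYP-D3(BJ)/def2-SVP to ωB97X-D/def2-SVP//B3LYP-D3(BJ)/def2-SVP, in electronic energy in the gas phase, raises the barrier, counted from the separated molecules, by 3.5 kcal/mol, and going from B3LYP-D3(BJ)/def2-SVP to ωB97X-D/6-311+G(d,p)//B3LYP-D3(BJ)/def2-SVP, in electronic energy in the gas phase, raises the barrier, counted from the separated molecules, by 4.7 kcal/mol.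

The medium comes at the end. For acetonitrile, going from the gas phase to the SMD (solvation model based on density) continuum model of acetonitrile at B3LYP-D3(BJ)/def2-SVP, in electronic energy, raises the barrier, counted from the separated molecules, by 1.4 kcal/mol. For toluene, going from the gas phase to the SMD (solvation model based on density) continuum model of toluene at B3LYP-D3(BJ)/def2-SVP, in electronic energy, raises the barrier, counted from the separated molecules, by 1.6 kcal/mol.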